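In `CCC[C@:5]12[N:3]=[N:9][C@H:6]([CH:1]=C1OC)[N:7]=[N:8]2` the bridgehead C5 bears the propyl group and stands next to the ring carbon that bears the methoxy group. That carbon is doubly bonded to C1, which carries one hydrogen and is joined to C6, the other bridgehead, which also bears one hydrogen. Each bridgehead holds two nitrogens: C5 is bonded to N3 and N8, and C6 is bonded to N9 and N7. N7 is doubly bonded to N8, and N9 is doubly bonded to N3. The step as drawn runs `CCC[C@@:5]12C(OC)=[CH:1][C@@H:6]([N:9]=[N:3]1)[N:7]=[N:8]2>>CCC[c:5]1c(OC)[cH:1][cH:6][n:9][n:3]1.[N:7]#[N:8]`. As drawn, from left to right, this step is a retro-Diels-Alder loss of dinitrogen from the bicyclic adduct of an azine and an alkyne. Two bonds break, C5-N8 and N7-C6. N7 and N8 leave as `N#N`, and the remaining atoms make up the six-membered ring of `CCC[c:5]1[n:3][n:9][cH:6][cH:1]c1OC`, whose members are C5, N3, N9, C6, C1 and the methoxy-bearing carbon.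

The forecaster reasoned that dinitrogen and the new ring would lie so far below the reactant that the transition state should come early. The forecaster thought that the propyl and methoxy groups would help the azo unit depart, and it guessed a figure for the barrier on that reasoning. It reasoned that C5-N8 should loosen first, because the more substituted carbon C5 would carry developing character better. It expected one continuous stage through a single transition state, with no intermediate along the way.

Unless something else is named, an energy here is an electronic energy at B3LYP-D3(BJ)/def2-SVP in the gas phase and a barrier is counted from the minimum at the reactant end of the path. By bond order is meant the Wiberg bond order in the IAO basis. At C5-N8 and N7-C6, once 2% of the stretch of the path in which the bonds change lies behind, the electronic energy at B3LYP-D3(BJ)/def2-SVP in the gas phase has come to 0.4 kcal/mol above the minimum at the reactant end of the path; C5-N8 measures 1.58 Å (bond order 0.84), N7-C6 measures 1.57 Å (0.85).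

Where in this stretch does the transition state lie? The transition state is reached at 13% of the stretch of the path in which the bonds change. The blind forecast that the transition state would be early holds: the two breaking bonds have made 21% of their change in bond order at the transition state, on average: by that measure (under 40% early, over 60% late) it is early; where it lies on the way, in per cent of the stretch, is another measure.

How high is the climb to it? The calculation gives a barrier that comes to 2.0 kcal/mol in electronic energy above the minimum at the reactant end of the path at ωB97M-V/def2-TZVP//B3LYP-D3(BJ)/def2-SVP in the gas phase. Along the path itself the calculation finds a barrier that comes to 1.0 kcal/mol in electronic energy above the minimum at the reactant end of the path at B3LYP-D3(BJ)/def2-SVP in the gas phase. The blind forecast of 17.0 kcal/mol for the barrier in electronic energy above the minimum at the reactant end of the path at B3LYP-D3(BJ)/def2-SVP in the gas phase was 16.0 kcal/mol too high.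

Do C5-N8 and N7-C6 change one after the other, or over the same stretch? The blind forecast that C5-N8 would change before N7-C6 along the path does not hold: along the path N7-C6 and C5-N8 change together. C5-N8 and N7-C6 are about equally far along at the transition state. C5-N8 is half changed at 34% of the stretch of the path in which the bonds change, and N7-C6 is half changed at 33% of that stretch.

How many stages does the path have? The blind forecast that the path would run in one stage holds: the path has a single stage.

Back at C5-N8 and N7-C6, once 99% of the stretch of the path in which the bonds change lies behind, the electronic energy at B3LYP-D3(BJ)/def2-SVP in the gas phase has come to 46.6 kcal/mol below the minimum at the reactant end of the path; C5-N8 measures 2.42 Å (bond order 0.05), N7-C6 measures 2.47 Å (0.05). The point at 99% of that stretch is not the path's end: its energy stands 17.9 kcal/mol above the minimum at the product end of the path. The step has a -64.5 kcal/mol reaction energy in electronic energy between the minima at the two ends of the path at B3LYP-D3(BJ)/def2-SVP in the gas phase.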